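In `COC[CH2:3][C:8][O:2]C>>COC/[CH:3]=[CH:8]/[O:2]C`, H3-C8 has to form and H3-C3 has to break. As drawn, from left to right, this step is a 1,2-shift of hydrogen in a singlet carbene. Reading the left side, C8 is the carbene carbon: it carries O2 of the methoxy group and is bonded to C3. C3 carries two hydrogens, H3 among them, and a methylene group with a second methoxy group on it. On the right, the former H3 stands on C8, C3 keeps one hydrogen, and C3-C8 rises to a double bond.

The saddle point between these structures and the minima on both sides were optimised at B3LYP-D3(BJ)/def2-SVP in the gas phase, and every other level here is a single point on those same structures. Anyone who picks a barrier out of a paper has to ask what it is tied to. How high is this barrier at each level, and how far does the figure shift when the basis set or the functional is changed? Unless something else is named, an energy here is an electronic energy at B3LYP-D3(BJ)/def2-SVP in the gas phase, and a barrier is counted from the reactant at its lowest located minimum.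

Keep the functional of the geometry and change the basis set. Going from B3LYP-D3(BJ)/def2-SVP to B3LYP-D3(BJ)/6-31G(d)//B3LYP-D3(BJ)/def2-SVP, in electronic energy in the gas phase, raises the barrier, counted from the reactant at its lowest located minimum, by 2.3 kcal/mol. For the second basis set, going from B3LYP-D3(BJ)/def2-SVP to B3LYP-D3(BJ)/def2-TZVP//B3LYP-D3(BJ)/def2-SVP, in electronic energy in the gas phase, moves the barrier, counted from the reactant at its lowest located minimum, by 0.4 kcal/mol, which counts as about the same. Three levels with other functionals remain. Taking these in turn, going from B3LYP-D3(BJ)/def2-SVP to M06-2X/6-31G(d)//B3LYP-D3(BJ)/def2-SVP, in electronic energy in the gas phase, raises the barrier, counted from the reactant at its lowest located minimum, by 1.7 kcal/mol. For the next one, going from B3LYP-D3(BJ)/def2-SVP to PBE0-D3(BJ)/def2-SVP//B3LYP-D3(BJ)/def2-SVP, in electronic energy in the gas phase, lowers the barrier, counted from the reactant at its lowest located minimum, by 2.3 kcal/mol. And for the third, going from B3LYP-D3(BJ)/def2-SVP to ωB97X-D/def2-SVP//B3LYP-D3(BJ)/def2-SVP, in electronic energy in the gas phase, moves the barrier, counted from the reactant at its lowest located minimum, by 0.2 kcal/mol, which counts as about the same.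

A paper quotes the barrier itself, and that is the figure to write in a notebook. Keeping the structures of the saddle point and of the minima on both sides as B3LYP-D3(BJ)/def2-SVP gave them, the barrier in electronic energy above the reactant at its lowest located minimum in the gas phase is 22.3 kcal/mol at B3LYP-D3(BJ)/def2-SVP, 24.6 kcal/mol at B3LYP-D3(BJ)/6-31G(d), 22.7 kcal/mol at B3LYP-D3(BJ)/def2-TZVP, 24.0 kcal/mol at M06-2X/6-31G(d), 20.0 kcal/mol at PBE0-D3(BJ)/def2-SVP and 22.1 kcal/mol at ωB97X-D/def2-SVP.

Now the two ends of the step. The change from carbene to alkene carries a -49.6 kcal/mol reaction energy in electronic energy between the separate, relaxed molecules of the two sides at B3LYP-D3(BJ)/def2-SVP in the gas phase. With the first change of basis set, the step carries a -48.9 kcal/mol reaction energy in electronic energy between the separate, relaxed molecules of the two sides at B3LYP-D3(BJ)/6-31G(d)//B3LYP-D3(BJ)/def2-SVP in the gas phase. The second change of basis set brings a -49.0 kcal/mol reaction energy in electronic energy between the separate, relaxed molecules of the two sides at B3LYP-D3(BJ)/def2-TZVP//B3LYP-D3(BJ)/def2-SVP in the gas phase. Among the levels with other functionals, the first entry is a -49.1 kcal/mol reaction energy in electronic energy between the separate, relaxed molecules of the two sides at M06-2X/6-31G(d)//B3LYP-D3(BJ)/def2-SVP in the gas phase. Next comes a -51.2 kcal/mol reaction energy in electronic energy between the separate, relaxed molecules of the two sides at PBE0-D3(BJ)/def2-SVP//B3LYP-D3(BJ)/def2-SVP in the gas phase. The third entry is a -49.6 kcal/mol reaction energy in electronic energy between the separate, relaxed molecules of the two sides at ωB97X-D/def2-SVP//B3LYP-D3(BJ)/def2-SVP in the gas phase.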